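I look at the drawing: `o1c2c(c(c(CN(C(=O)[CH:7]=[CH2:5])c3ccccc3)cc2OC)OC)cc1.C1[CH:2]=[CH:6][CH:3]=[CH:9]1>>[CH:3]1[C@@H:9]2C[C@@H:2]([C@H:7](C(N(c3ccccc3)Cc3cc(c4occc4c3OC)OC)=O)[CH2:5]2)[CH:6]=1`. C7 bears the carbonyl group of an amide. C5 is the methylene end of the alkene, with two hydrogens. The two ends of this alkene differ. The amide nitrogen carries a phenyl ring and a methylene group. That methylene group joins a benzene ring that carries two methoxy groups and is fused to a furan ring. Those groups appear unchanged on the right of the arrow.

Now the other molecule. The cyclopentadiene is a five-membered ring with one methylene group. C9 and C2 flank that methylene group, and each bears one hydrogen. C3 and C6 complete the ring.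

Which bonds change? C5-C9 forms. C7-C2 forms. C5-C7 turns into a single bond. C9-C3 falls to a single bond. C6-C2 falls to a single bond. C3-C6 turns into a double bond. In the product, the ring's methylene group bridges C9 and C2, and C7 carries the carbonyl group as it did on the left.

In kind, the step is a Diels-Alder reaction. Both geometries and energies rest on OrbMol v2 (a neural network potential). The potential was trained to match ωB97M-V/def2-TZVPD. Geometries and energies both include a correction from a small network taught on related steps at the potential's target DFT level.

I take one question at a time. C5 and C7 carry different groups, while C9 and C2 each carry one hydrogen. Are the two new bonds equally long at the saddle point? C7-C2 in the transition state, 2.31 Å, is longer than C5-C9, 2.08 Å.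

I want to see how each bond stands in that same structure. Now the bond orders: Wiberg bond orders and charges are from GFN2-xTB. I begin with the new bonds, and the saddle point has a bond order of 0.42 for C5-C9 at the transition state and a bond order of 0.27 for C7-C2. Next comes the alkene bond, with a bond order of 1.48 for C5-C7. Around the ring I read a bond order of 1.42 for C9-C3, a bond order of 1.40 for C3-C6 and a bond order of 1.50 for C6-C2.

Does charge move between the two molecules, and which one gives? The cyclopentadiene has given up electron density at the transition state. On the other side, the substrate has taken up electron density at the saddle point.

I turn to the energies.

For both numbers I need, the zero is the separate molecules, with gas-phase electronic energy. How high is the climb? The reactants face a barrier that comes to 11.8 kcal/mol. Where does the step finish? The computation shows a -29.8 kcal/mol reaction energy between the isolated, relaxed molecules of the two sides. The barrier rests on one starting conformer. The carbonyl group on the alkene lies under the diene (endo), and the other approach is not told here.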